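What sits on the reacting atoms of `C1COC([C:7]([CH2:9][CH2:3][CH:4]=[CH2:6])=[CH2:2])O1`? The chain carries one substituent. C7 holds a five-membered ring with two oxygen atoms, joined to C7 through the ring carbon that lies between those oxygens. C7 is also double-bonded to the methylene end C2 and single-bonded to C9, a methylene group. C9 is joined to C3, a second methylene group, and C3 to C4, which carries one hydrogen and is double-bonded to the methylene end C6. C2, C3, C4, C6 and C9 bear no group beyond hydrogen and the chain itself.

Which bonds have to change? A new bond closes between two methylene ends: C6-C2 forms. C3-C9 breaks. C4-C3 rises to a double bond and C9-C7 rises to a double bond, while C6-C4 drops to a single bond and C7-C2 drops to a single bond. The reaction as a whole is `C1COC([C:7]([CH2:9][CH2:3][CH:4]=[CH2:6])=[CH2:2])O1>>C1COC([C:7](=[CH2:9])[CH2:2][CH2:6][CH:4]=[CH2:3])O1`. Its product, `C=CCCC(=C)C1OCCO1`, has the same drawn structure as the reactant `C=CCCC(=C)C1OCCO1`: the double bond on C7 now runs to the other methylene neighbour, and the ring stays on C7.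

By which routes can this happen? Both paths change the same bonds, and in both the reacting atoms form a ring of six atoms. The paths go by the names chair and boat. The forecaster reasoned that the ring on C7 would select neither shape strongly. It thought that the choice would rest with the six-atom array itself. The forecaster argued that the chair would keep the central carbons of the two halves apart and would be free of eclipsing along its partial bonds. C7 and C4 should come close in the boat and repel each other, and eclipsed carbon-hydrogen bonds should add a further cost. The forecaster expected that the chair path would have the lower barrier and guessed the size of the gap.

Barriers are counted from the reactant at its lowest located minimum; unless something else is named they are given in electronic energy, in the gas phase, at ωB97M-V/def2-TZVP//B3LYP-D3(BJ)/def2-SVP. As for the two shapes, the blind forecast that the chair path would have the lower barrier holds: the barrier in electronic energy above the reactant at its lowest located minimum at ωB97M-V/def2-TZVP//B3LYP-D3(BJ)/def2-SVP in the gas phase on the boat path, 44.1 kcal/mol, is higher than that on the chair path, 37.1 kcal/mol. The blind forecast of 6.0 kcal/mol for the gap by which the chair path would lie below the other, both barriers taken in electronic energy above the reactant at its lowest located minimum at ωB97M-V/def2-TZVP//B3LYP-D3(BJ)/def2-SVP in the gas phase, came out 1.0 kcal/mol too small, which counts as a hit.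

How far apart do the two sides of the reaction lie? The reaction energy in electronic energy between the separate, relaxed molecules of the two sides at ωB97M-V/def2-TZVP//B3LYP-D3(BJ)/def2-SVP in the gas phase on the chair path, 0.0 kcal/mol, and that on the boat path, 0.0 kcal/mol, are about the same.

What does the chair transition state look like? C6-C2 at the chair transition state, 2.04 Å, and C3-C9, 2.04 Å, are about the same. By bond order is meant the Wiberg bond order in the IAO basis, at B3LYP-D3(BJ)/def2-SVP. In those terms, C6-C2 has covered 51% of the way to its product bond order at the chair transition state, and C3-C9 has covered 49% of the way to its product bond order.

And the boat transition state? C6-C2 at the boat transition state, 2.17 Å, and C3-C9, 2.17 Å, are about the same. On the same measure, C6-C2 has covered 44% of the way to its product bond order at the boat transition state, and C3-C9 has covered 57% of the way to its product bond order. The transition state is central in both paths.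

What do the two barriers say about the fork? The chair path is favoured over the boat path, of the paths computed. In numbers, the barrier in electronic energy above the reactant at its lowest located minimum at ωB97M-V/def2-TZVP//B3LYP-D3(BJ)/def2-SVP in the gas phase of the boat path lies 7.0 kcal/mol above that of the chair path.

Where do the two saddle points differ in shape? For the bond that forms, C6-C2 at the boat transition state, 2.17 Å, is longer than that bond at the chair transition state, 2.04 Å. For the bond that breaks, C3-C9 at the boat transition state, 2.17 Å, is longer than that bond at the chair transition state, 2.04 Å. In bond order, the share of its change in bond order that C6-C2 has made at the boat transition state, 44%, is smaller than that at the chair transition state, 51%, and the share of its change in bond order that C3-C9 has made at the chair transition state, 49%, is smaller than that at the boat transition state, 57%.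

A second pair of barriers comes from the same structures. The barrier in electronic energy above the reactant at its lowest located minimum at B3LYP-D3(BJ)/def2-SVP in the gas phase on the boat path, 38.4 kcal/mol, is higher than that on the chair path, 32.2 kcal/mol.

Does the barrier go along with the C3-C9 distance at the transition state? In this pair the lower barrier in electronic energy above the reactant at its lowest located minimum at ωB97M-V/def2-TZVP//B3LYP-D3(BJ)/def2-SVP in the gas phase goes with the shorter C3-C9 distance at the transition state.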